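Take the reaction as drawn, `COC[C:3](=[O:5])[C@H:4](C)[Si:2](C)(C)C>>COC/[C:3]([O:5][Si:2](C)(C)C)=[CH:4]\C`, and name the bonds that have to be made and broken: Si2-O5 forms and Si2-C4 breaks. As drawn, from left to right, this step is a 1,3-shift of a silyl group from carbon to oxygen. What are you looking at on the left? The species `COC[C:3](=[O:5])[C@H:4](C)[Si:2](C)(C)C` is a ketone, in which C3 carries the carbonyl oxygen O5, a methoxymethyl group and C4. And what does C4 hold? You find a hydrogen, a methyl group and Si2, the silicon of a trimethylsilyl group, and C4 is drawn as a stereocentre with a defined configuration. Now look at the right, where `C/[CH:4]=[C:3](\COC)[O:5][Si:2](C)(C)C` is a silyl enol ether. Here O5 bridges C3 and Si2. You can see that C3-O5 drops to a single bond and that C4-C3 rises to a double bond. What does each end of that double bond carry? At C3 you have O5 and the methoxymethyl group, and at C4 you have the hydrogen and the methyl group. The stereocentre at C4 is gone on this side. The double bond has a defined geometry as drawn, with the methoxymethyl group and the methyl group cis across it. The energies are electronic, in the gas phase; by reaction energy is meant the difference between the reactant and the product, each at its lowest located minimum; the two levels differ in how the energy is computed, not in the structures: the geometries are those of B3LYP-D3(BJ)/def2-SVP. From B3LYP-D3(BJ)/def2-SVP to ωB97M-V/def2-TZVP this step's reaction energy goes from -9.1 kcal/mol to -10.3 kcal/mol; the shift is -1.2 kcal/mol. For this class (203 counted steps), the same change of level shifts the reaction energy by -1.8 kcal/mol in the median, by -2.6 kcal/mol to -0.4 kcal/mol in eight of ten; this step, one of those counted, lies inside that span. On a further step of the class, take 1.8 kcal/mol off its reaction energy at B3LYP-D3(BJ)/def2-SVP to estimate the one at ωB97M-V/def2-TZVP, allowing 1.4 kcal/mol, that span's farthest reach from its median; such a margin covers the move from one level to the other and says nothing of the error left at the second. Worked on this step, -9.1 kcal/mol less 1.8 kcal/mol makes -10.9 kcal/mol; the calculation at ωB97M-V/def2-TZVP has -10.3 kcal/mol, a gap of 0.6 kcal/mol, inside the margin.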